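`C[CH2:4][OH:9].CCOC(C)(C)[CH:5]=[O:8]`

I start with what is drawn. C4 carries a methyl group, O9 and H4, and O9 carries H9. So the first molecule is an alcohol. C5 carries a hydrogen and a double bond to O8. Next to C5 stands a quaternary carbon with two methyl groups and an ethoxy group. The reaction as drawn is `C[CH2:4][OH:9].CCOC(C)(C)[CH:5]=[O:8]>>C[CH:4]=[O:9].CCOC(C)(C)[CH2:5][OH:8]`.

The step drawn here, read from left to right, is an uncatalysed transfer of two hydrogens from an alcohol to a carbonyl group.

I read off the changes. H4 leaves C4 and goes to C5. H9 leaves O9 and goes to O8. So H4-C4 breaks and H4-C5 forms. O9-H9 breaks and H9-O8 forms. Two bonds form and two break. C4-O9 rises to a double bond, and C5-O8 drops to a single bond.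

I take the forecaster's reasoning next, before any number. The forecaster reasoned that nothing ionic or metal-bound would assist. It reasoned that both hydrogens would have to move in the same event, so the path should have one stage and one transition state. The forecaster judged that the energy balance would be close, so the transition state should lie near the middle of the path. The forecaster argued that hydride transfer from a neutral carbon with no activating base would make for a costly barrier. The forecaster expected O9-H9 to change before H4-C5 because the proton would move over a short distance between two oxygens.

Now I fix the ground rules for the numbers. Unless something else is named, an energy here is an electronic energy at B3LYP-D3(BJ)/def2-SVP in the gas phase and a barrier is counted from the complex of the two partners. The charges are IAO charges and the bond orders are of Wiberg's kind, in the IAO basis.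

Where does the transition state lie? The transition state is reached at 50% of the stretch of the path in which the bonds change. I look at H4-C5, H9-O8, H4-C4 and O9-H9 there. The point at 50% of the stretch of the path in which the bonds change has an electronic energy at B3LYP-D3(BJ)/def2-SVP in the gas phase of 27.6 kcal/mol above the complex of the two partners, with 1.33 Å for H4-C5 (bond order 0.48), 1.23 Å for H9-O8 (0.40), 1.37 Å for H4-C4 (0.44), 1.16 Å for O9-H9 (0.48).

I want the height of this point next. The climb comes out as a 33.5 kcal/mol barrier in electronic energy above the complex of the two partners at ωB97M-V/def2-TZVP//B3LYP-D3(BJ)/def2-SVP in the gas phase. Beside it stands a 27.6 kcal/mol barrier in electronic energy above the complex of the two partners at B3LYP-D3(BJ)/def2-SVP in the gas phase. The blind forecast of 37.0 kcal/mol for the barrier in electronic energy above the complex of the two partners at B3LYP-D3(BJ)/def2-SVP in the gas phase lies 9.4 kcal/mol over the calculated value.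

For the position of the saddle point, the blind forecast that the transition state would be central holds: early or late is judged here by the bond orders: on average the four forming and breaking bonds have come 49% of their way at the transition state (early under 40%, late over 60%), which makes it central; the place on the way, in per cent of the stretch, is a second measure.

How do H4-C4 and O9-H9 relate along the path? Along the path H4-C4 and O9-H9 change together.

I compare O9-H9 with H4-C5 now. O9-H9 has made half of its change by 52% of the stretch of the path in which the bonds change, and H4-C5 has made half of its change by 50% of that stretch. Turning to the sequence, the blind forecast that O9-H9 would change before H4-C5 along the path stays open: the calculation does not settle it.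

I check the shape of the whole path. The forecast that the path would run in one stage holds: the path has a single stage.

Then I look at H4-C4 and H9-O8 again, on the other slope. The point at 97% of the stretch of the path in which the bonds change has an electronic energy at B3LYP-D3(BJ)/def2-SVP in the gas phase of 7.1 kcal/mol above the complex of the two partners, with 1.10 Å for H4-C5 (bond order 0.89), 0.98 Å for H9-O8 (0.76), 1.91 Å for H4-C4 (0.05), 1.62 Å for O9-H9 (0.11).

At 97% of that stretch the path is not yet at its end: the energy there lies 9.2 kcal/mol above the minimum at the product end of the path. The calculation gives a -2.1 kcal/mol reaction energy in electronic energy between the minima at the two ends of the path at B3LYP-D3(BJ)/def2-SVP in the gas phase.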